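`CC(=O)c1ccc([C@@H:6]([CH3:3])[O:4][CH:9]=[O:8])cc1`

Look at the side chain on the benzene ring: a secondary benzylic carbon, C6, carries the ring, one hydrogen, a methyl group (C3) and the oxygen O4 of a formate ester, and an acetyl group stands para to it on the same ring. The step as drawn is `CC(=O)c1ccc([C@@H:6]([CH3:3])[O:4][CH:9]=[O:8])cc1>>CC(=O)c1ccc([CH:6]=[CH2:3])cc1.[O:4]=[CH:9][OH:8]`. As drawn, from left to right, this step is an ester pyrolysis (syn elimination of an acid from a carboxylic or carbonic ester).

C6 is a stereocentre in the reactant. Beyond O4 lies C9, which bears a hydrogen, the carbonyl oxygen O8 and no carbon group: this is a formyl group. On the other side of C6, C3 is a methyl carbon with three hydrogens, and H3 is the one of them that moves. The acetyl group and the benzene ring carry no bond that changes. The reacting atoms are H3, C3, C6, O4, C9 and O8, and at the saddle point they form a ring of six atoms.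

H3 leaves C3 and ends up on the carbonyl oxygen: H3-C3 breaks and H3-O8 forms. C6-O4 breaks, and that takes the ester oxygen off the benzylic carbon. C3-C6 rises to a double bond. O4-C9 rises to a double bond and C9-O8 drops to a single bond, so the two oxygens swap roles: O4 becomes the carbonyl oxygen and O8 the hydroxyl oxygen. The products are `[CH2:3]=[CH:6]c1ccc(C(C)=O)cc1`, with a new vinyl group on the ring where C6 now bears one hydrogen and C3 two, the stereocentre at C6 gone, and formic acid, `O=CO`.

Geometries from B3LYP-D3(BJ)/def2-SVP; on them electronic energies in the gas phase, barriers from the reactant at its lowest located minimum. Between M06-2X/def2-TZVP and ωB97M-V/def2-TZVP this step's barrier moves by -2.7 kcal/mol: from 52.9 kcal/mol to 50.2 kcal/mol. The class's own record, 151 steps computed alike: a median move of -2.5 kcal/mol, eight of ten from -2.8 kcal/mol to -1.5 kcal/mol: this step lies inside that span. Add the class's median to a barrier at M06-2X/def2-TZVP: in eight of ten or more of these steps the sum lay within 1.0 kcal/mol of the barrier at ωB97M-V/def2-TZVP; on a next step of the class allow for as much. For this step the sum is 50.4 kcal/mol and the barrier at ωB97M-V/def2-TZVP 50.2 kcal/mol: 0.2 kcal/mol apart, within the allowance; without the median added the miss is 2.7 kcal/mol; this step is one of the 151 steps counted.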